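`C[BH-:5](C)[N+:4](C)=[C:6]1CCC1`

Study notes on a borane-imine adduct. Start with what sits where. B5 carries two methyl groups and H5, and it is bonded to N4, which gives B5 four neighbours and a formal negative charge. N4 is bonded to B5, to one methyl group and, by a double bond, to C6, and it holds a formal positive charge. C6 has no hydrogen as drawn, and its two remaining bonds go to ring carbons. The ring is all carbon and has four members.

The step as drawn: `C[BH-:5](C)[N+:4](C)=[C:6]1CCC1>>C[B:5](C)[N:4](C)[CH:6]1CCC1`.

Reading across, the right side has the former H5 on C6, and B5 has three neighbours there: two methyl groups and N4. N4 also has three neighbours, all joined by single bonds, and B5 and N4 carry no formal charge on that side. H5-C6 forms, B5-H5 breaks, and C6-N4 drops to a single bond. The link from B5 to N4 is drawn single on both sides of the arrow.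

The step drawn here, read from left to right, is a hydride shift from boron to carbon in the Lewis adduct of a borane and an imine. The step starts from the Lewis adduct of the borane and the imine, and the B-N bond stays; the saddle point and the path are computed here for that adduct alone, in the gas phase.

Two conventions for these notes. Bond orders are Wiberg bond orders in the IAO basis. Unless something else is named, barriers are counted from the minimum at the reactant end of the path and given in electronic energy, in the gas phase, at B3LYP-D3(BJ)/def2-SVP.

Take H5, C6 and B5 on the computed path: 2% of the way along the stretch of the path in which the bonds change, the electronic energy at B3LYP-D3(BJ)/def2-SVP in the gas phase lies 27.2 kcal/mol above the minimum at the reactant end of the path; H5-C6 measures 2.11 Å (bond order 0.04), B5-H5 measures 1.24 Å (0.87).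

The saddle point is the next thing to place. Where does the transition state lie? 20% of the stretch of the path in which the bonds change lies before the transition state. How much of the change in H5-C6 and B5-H5 is made at that point? The two forming and breaking bonds have made 17% of their change in bond order at the transition state, on average: by that measure (under 40% early, over 60% late) it is early; where it lies on the way, in per cent of the stretch, is another measure. How high is that saddle point? The calculation gives a barrier that comes to 28.4 kcal/mol in electronic energy above the minimum at the reactant end of the path at B3LYP-D3(BJ)/def2-SVP in the gas phase. Beside it stands a barrier that comes to 27.1 kcal/mol in electronic energy above the minimum at the reactant end of the path at ωB97M-V/def2-TZVP//B3LYP-D3(BJ)/def2-SVP in the gas phase. The path has a single stage.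

On the left of the arrow H5 belongs to B5, and on the right it belongs to C6. Now H5, C6 and B5 once again, past the saddle point: 96% of the way along the stretch of the path in which the bonds change, the electronic energy at B3LYP-D3(BJ)/def2-SVP in the gas phase lies 1.9 kcal/mol above the minimum at the reactant end of the path; H5-C6 measures 1.12 Å (bond order 0.87), B5-H5 measures 1.98 Å (0.04).

The point at 96% of that stretch is not the path's end: its energy stands 28.8 kcal/mol above the minimum at the product end of the path. The step has a reaction energy of -26.9 kcal/mol in electronic energy between the minima at the two ends of the path at B3LYP-D3(BJ)/def2-SVP in the gas phase.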